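We begin at the reactant end of the path, where every bond stands as drawn in the open chain `[CH2:9]=[CH:5]/[C:7](C)=[CH:1]\[C:2](C)=[C:3]=O`. Reading along it from the oxygen, we meet C3, the ketene carbon, with one double bond to the oxygen and a second double bond to C2. C2 bears a methyl group and is joined by a single bond to C1. C1 is doubly bonded to C7. C7 bears the other methyl group and is joined by a single bond to C5, and C5 is doubly bonded to C9, a methylene end. The backbone therefore runs C3, C2, C1, C7, C5, C9.

Now we write the labelled step in full: `C/[C:7]([CH:5]=[CH2:9])=[CH:1]/[C:2](C)=[C:3]=O>>C[C:7]1=[CH:5][CH2:9][C:3](=O)[C:2](C)=[CH:1]1`. On the right, the two ends of that backbone are joined, so a ring closes. The ring of the product as drawn is six-membered. One new bond forms, C3-C9. Along the backbone, C2-C1 rises to a double bond and C7-C5 rises to a double bond, while C3-C2, C1-C7 and C5-C9 each drop to a single bond. The oxygen stays doubly bonded to C3, and the two methyl groups stay on C2 and C7.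

The step drawn here, read from left to right, is a six-electron ring closure of a dienylketene to a cyclohexa-2,4-dienone.

We want to follow the gap between C3 and C9 along the path, and two conventions go on the board for that. Unless something else is named, an energy here is an electronic energy at B3LYP-D3(BJ)/def2-SVP in the gas phase, and a barrier is counted from the minimum at the reactant end of the path. Bond orders are Wiberg bond orders in the IAO basis.

Our eye goes to C3-C9. 5% into the stretch of the path in which the bonds change, the electronic energy at B3LYP-D3(BJ)/def2-SVP in the gas phase stands at 3.3 kcal/mol above the minimum at the reactant end of the path; C3-C9 is 2.57 Å long (bond order 0.08).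

The path has a single stage. Where does the transition state lie? The transition state lies at 39% of the stretch of the path in which the bonds change.

How high is the climb to it? The calculation gives a barrier of 6.6 kcal/mol in electronic energy above the minimum at the reactant end of the path at B3LYP-D3(BJ)/def2-SVP in the gas phase. Beside it stands a barrier of 10.3 kcal/mol in electronic energy above the minimum at the reactant end of the path at ωB97M-V/def2-TZVP//B3LYP-D3(BJ)/def2-SVP in the gas phase.

How far has the bond change come at the transition state? Judged by how far the bond change has come at the transition state, 26% (under 40% early, over 60% late), the transition state is early; the per cent of the stretch says where it lies on the way, which is another measure.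

We return to C3-C9. 39% into the stretch of the path in which the bonds change, the electronic energy at B3LYP-D3(BJ)/def2-SVP in the gas phase stands at 6.6 kcal/mol above the minimum at the reactant end of the path; C3-C9 is 2.23 Å long (bond order 0.27).

The point at 39% of that stretch is not the path's end: its energy stands 41.9 kcal/mol above the minimum at the product end of the path. Across the whole step we have a -35.3 kcal/mol reaction energy in electronic energy between the minima at the two ends of the path at B3LYP-D3(BJ)/def2-SVP in the gas phase.

At which point of the stretch does the new bond between C3 and C9 reach half of its change? C3-C9 reaches half of its change at 55% of the stretch of the path in which the bonds change.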